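I start with the drawing: `CC/[CH:8]=[N+:3](/C)[O-:9].C/[CH:1]=[CH:7]/OC(F)(F)F>>CC[C@H:8]1[N:3](C)[O:9][C@@H:7](OC(F)(F)F)[C@@H:1]1C`. C8 carries an ethyl group and one hydrogen. It is double-bonded to N3, which bears a methyl group and O9. N3 is formally positive and O9 formally negative. On the other partner, C1 carries a methyl group. C7 carries the trifluoromethoxy group through its oxygen. Two bonds form: C8-C1 and O9-C7. C8-N3 drops to a single bond. C1-C7 drops to a single bond. On the right, C8, N3, O9, C7 and C1 make one five-membered ring. The step drawn here, read from left to right, is a 1,3-dipolar cycloaddition of a nitrone to an alkene. The transition state is endo, with the methyl group on C1 as the reference group.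

What should the climb cost? The forecaster reasoned that the three fluorines would pull electron density off the ether oxygen. The alkene should then be less activated than one with a plain alkoxy group. The barrier should sit a little above those of the most nucleophilic alkenes of this sort. The forecaster argued that the methyl group on C1 would add some cost, and that the ethyl group on C8 would add a little more.

And the far side? The forecaster reasoned that two new sigma bonds would outweigh the lost carbon-carbon pi bond and the weaker nitrone pi system. It expected a negative reaction energy. Substitution at every ring carbon should trim that release slightly.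

Now I need numbers. The level is ωB97M-V/def2-TZVP//B3LYP-D3(BJ)/def2-SVP in the gas phase, the energies are given in electronic energy and a barrier is counted from the separated molecules, unless something else is named. For this saddle point I get a barrier of 15.3 kcal/mol in electronic energy above the separated molecules at ωB97M-V/def2-TZVP//B3LYP-D3(BJ)/def2-SVP in the gas phase. On the barrier, the blind forecast of 18.0 kcal/mol for the barrier in electronic energy above the separated molecules at ωB97M-V/def2-TZVP//B3LYP-D3(BJ)/def2-SVP in the gas phase proved 2.7 kcal/mol too high.

I keep that value as my base and go up the ladder of energies. Next comes a barrier of 16.6 kcal/mol in electronic energy with zero-point energy above the separated molecules at ωB97M-V/def2-TZVP//B3LYP-D3(BJ)/def2-SVP in the gas phase. After that I write down a barrier of 16.0 kcal/mol in enthalpy above the separated molecules at ωB97M-V/def2-TZVP//B3LYP-D3(BJ)/def2-SVP in the gas phase. Now free energy, and I note a barrier of 30.2 kcal/mol in free energy (harmonic, 1 atm) above the separated molecules at ωB97M-V/def2-TZVP//B3LYP-D3(BJ)/def2-SVP in the gas phase. Then I swap the treatment of the low modes and have a barrier of 30.9 kcal/mol in free energy (low modes after Grimme, 1 atm) above the separated molecules at ωB97M-V/def2-TZVP//B3LYP-D3(BJ)/def2-SVP in the gas phase.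

One more choice remains. The standard state of a free energy for dissolved molecules is a fixed reference concentration, taken in place of a fixed gas pressure. Moving to that standard state, I have a barrier of 28.3 kcal/mol in free energy (harmonic, 1 M) above the separated molecules at ωB97M-V/def2-TZVP//B3LYP-D3(BJ)/def2-SVP in the gas phase. With the low modes treated the other way, I have a barrier of 29.0 kcal/mol in free energy (low modes after Grimme, 1 M) above the separated molecules at ωB97M-V/def2-TZVP//B3LYP-D3(BJ)/def2-SVP in the gas phase.

Now I change the method. Level after level on the same structures (the saddle point and the minima on both sides, from B3LYP-D3(BJ)/def2-SVP), the barrier in electronic energy above the separated molecules in the gas phase reads 9.2 kcal/mol at B3LYP-D3(BJ)/def2-SVP, 18.6 kcal/mol at B3LYP/6-31G(d), 10.6 kcal/mol at M06-2X/6-31G(d), 17.7 kcal/mol at ωB97X-D/def2-TZVP and 15.3 kcal/mol at ωB97M-V/def2-TZVP. I take the shifts one at a time. First, from B3LYP-D3(BJ)/def2-SVP to B3LYP/6-31G(d)//B3LYP-D3(BJ)/def2-SVP the barrier, counted from the separated molecules, rises by 9.4 kcal/mol; both barriers are in electronic energy in the gas phase. Next, from B3LYP-D3(BJ)/def2-SVP to M06-2X/6-31G(d)//B3LYP-D3(BJ)/def2-SVP the barrier, counted from the separated molecules, rises by 1.4 kcal/mol; both barriers are in electronic energy in the gas phase. Then, from B3LYP-D3(BJ)/def2-SVP to ωB97X-D/def2-TZVP//B3LYP-D3(BJ)/def2-SVP the barrier, counted from the separated molecules, rises by 8.5 kcal/mol; both barriers are in electronic energy in the gas phase.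

Where does the step lead? The path ends with a -31.5 kcal/mol reaction energy in electronic energy between the minima at the two ends of the path at ωB97M-V/def2-TZVP//B3LYP-D3(BJ)/def2-SVP in the gas phase. The geometry's own method has a -23.8 kcal/mol reaction energy in electronic energy between the minima at the two ends of the path at B3LYP-D3(BJ)/def2-SVP in the gas phase. The two sides show a -38.0 kcal/mol reaction energy in electronic energy between the separate, relaxed molecules of the two sides at ωB97M-V/def2-TZVP//B3LYP-D3(BJ)/def2-SVP in the gas phase. The blind forecast of -30.0 kcal/mol for the reaction energy in electronic energy between the separate, relaxed molecules of the two sides at ωB97M-V/def2-TZVP//B3LYP-D3(BJ)/def2-SVP in the gas phase proved 8.0 kcal/mol too high.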